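The bonds that have to be made and broken are read off the labelled reaction: `C[N+:6](C)([O-:9])[C@H:8]1CC[CH2:3]1>>C[N:6](C)[OH:9].C1C[CH:3]=[CH:8]1`. As drawn, from left to right, this step is a Cope elimination. H3-O9 forms, H3-C3 and C8-N6 break, and C3-C8 rises to a double bond. The reactant side holds one molecule, `C[N+:6](C)([O-:9])[CH:8]1CC[CH2:3]1`, a tertiary amine oxide: N6 bears a formal positive charge, O9 bears a formal negative charge, and C8 is the ring carbon bonded to N6. C3, the ring neighbour of C8, holds H3, so the hydrogen and the nitrogen lost from the ring stand on adjacent carbons. The product side holds two neutral molecules. One is `C[N:6](C)[OH:9]`, dimethylhydroxylamine, in which O9 holds the former H3 and neither N6 nor O9 carries a formal charge. The other is `[CH:3]1=[CH:8]CC1`, cyclobutene, with C3 and C8 as its alkene carbons. The class is one in which one molecule becomes two; for both reaction energies the reactant side's energy is taken off the product side's: a difference between the separate, relaxed molecules of the two sides; energies, geometries and harmonic frequencies alike come from B3LYP-D3(BJ)/def2-SVP, gas phase; each species counts as an ideal gas at 1 atm, 298.15 K. The electronic reaction energy of this step, 15.5 kcal/mol, becomes -1.1 kcal/mol in free energy: the correction amounts to -16.6 kcal/mol. The entropy term alone comes to -13.6 kcal/mol: two molecules move and turn freely where one did, and what was vibration is now free motion; the rest of the correction, -3.0 kcal/mol, is zero-point energy and thermal enthalpy. Whatever the class, over 8,144 computed steps in which one molecule becomes two, the largest with 24 non-hydrogen atoms, the corrections centre on a median of -15.1 kcal/mol, with four in five between -17.1 kcal/mol and -13.3 kcal/mol; for a step whose class is not counted, that gives: electronic reaction energy less 15.1 kcal/mol, margin 2.0 kcal/mol. That margin comes from the steps counted, most of which lose a small molecule, and does not hold for every class: many steps that split a molecule take off about 18 kcal/mol. Narrowed to this class (66 counted steps) the median correction is -17.1 kcal/mol and four in five fall between -18.4 kcal/mol and -16.2 kcal/mol; this step lies inside that range. For a further step of the class: take 17.1 kcal/mol off its electronic reaction energy to obtain the one in free energy; margin 1.3 kcal/mol, that range's farthest reach from its median; it is the correction's spread that the margin measures: how accurate the reaction energy is at this level is another matter. For this step the count of molecules alone leads to 0.4 kcal/mol, the calculation to -1.1 kcal/mol: a gap of 1.5 kcal/mol, inside the count's margin of 2.0 kcal/mol. With the class's median instead, 15.5 kcal/mol less 17.1 kcal/mol makes -1.6 kcal/mol, 0.5 kcal/mol away from the computed -1.1 kcal/mol, inside the class's margin of 1.3 kcal/mol; here the class's rule comes nearer.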